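Notes to self on `C=[C:7](C/[CH:6]=[CH:9]/O)[O:4]N>>C=[C:7]1C[CH:6]1[CH:9](O)[O:4]N`. Seeing the structures, the forecaster pictured one cyclic move in which the aminooxy oxygen would leave one carbon for another while a small ring closes.

What the drawing says. In `C=[C:7](C/[CH:6]=[CH:9]/O)[O:4]N` the oxygen O4 carries an amino group and sits on C7, which also carries the terminal methylene group. One methylene unit links C7 to C6. C6 is doubly bonded to C9, and C9 bears the hydroxyl group. In `C=[C:7]1C[CH:6]1[CH:9](O)[O:4]N` the C7-C6 bond is new, and it closes a three-membered carbon ring that keeps the exocyclic methylene group. The C9-O4 bond forms. The C7-O4 bond breaks. C9 ends up carrying both the hydroxyl and the aminooxy group.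

Now the reasoning toward a barrier. The forecaster reasoned that the departing bond is a vinylic carbon-oxygen bond and should be costly to break. It thought the amino-bearing oxygen would make a poor leaving partner. The forecaster argued that closing a three-membered ring would force the chain to bend sharply. The forecaster judged that the hydroxyl group on C9 could help somewhat, but it still expected the product to lie above the reactant. The forecaster inferred that the saddle point should therefore be late. At that point the new ring bond was expected to be already fairly short, and the old carbon-oxygen bond was expected to be well stretched. The barrier was expected to be high.

On to the calculation, geometry before energy. The reacting atoms C7, C6, C9 and O4 make a ring of four atoms at the saddle point. The ring-closing contact comes out as a C7-C6 distance of 1.70 Å at the transition state, against a C7-C6 distance of 1.47 Å at the product end of the path. The blind forecast of 2.05 Å for C7-C6 at the transition state came out 0.35 Å too long. For the departing oxygen the optimised structure has a C7-O4 distance of 1.78 Å, starting from a C7-O4 distance of 1.38 Å at the reactant end of the path. On this length, the blind forecast of 1.95 Å for C7-O4 at the transition state came out 0.17 Å too long. The oxygen's new contact shows a C9-O4 distance of 1.93 Å.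

How far has each bond come? A convention for later reference: the bond orders are of Wiberg's kind, in the IAO basis and the charges are IAO charges, at B3LYP-D3(BJ)/def2-SVP. By that measure C7-C6 stands at 65% of its change in bond order at the transition state, and C9-O4 stands at 43% of its change in bond order. For the bond to the old carbon, C7-O4 stands at 53% of its change in bond order. Over the set, the three forming and breaking bonds have made 54% of their change in bond order on average. As to where the saddle point sits on the path, the blind forecast that the transition state would be late does not hold: the saddle point is central.

Also worth keeping: the path runs in one stage, and the calculation assigns a synchronicity of 0.89 at the transition state.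

Energy comes at the end. Convention: barriers are counted from the minimum at the reactant end of the path; unless something else is named they are given in electronic energy, in the gas phase, at ωB97M-V/def2-TZVP//B3LYP-D3(BJ)/def2-SVP. Between reactant and product the calculation finds a reaction energy in electronic energy between the minima at the two ends of the path at ωB97M-V/def2-TZVP//B3LYP-D3(BJ)/def2-SVP in the gas phase that comes to 11.0 kcal/mol. The climb to the saddle point is a barrier in electronic energy above the minimum at the reactant end of the path at ωB97M-V/def2-TZVP//B3LYP-D3(BJ)/def2-SVP in the gas phase that comes to 76.5 kcal/mol. The blind forecast of 48.0 kcal/mol for the barrier in electronic energy above the minimum at the reactant end of the path at ωB97M-V/def2-TZVP//B3LYP-D3(BJ)/def2-SVP in the gas phase came out 28.5 kcal/mol too low.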